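Student: In `C[C@H:3]([O:1]N)[C@H:9](C)[NH2:7]>>C[C@@H:3]([NH2:7])[C@@H:9](C)[O:1]N`, how do the amino group and the oxygen swap places, and how high is the climb?

Tutor: Start with what the drawing shows. The reactant `C[C@H:9]([NH2:7])[C@H:3](C)[O:1]N` has two neighbouring carbons, C3 and C9, and each of them carries a methyl group and a hydrogen. C3 also holds O1, and that oxygen bears an amino group of its own. C9 holds the amino nitrogen N7. In the product `C[C@@H:3]([NH2:7])[C@@H:9](C)[O:1]N` the two substituents have changed carbons. Four bonds are involved. C3-O1 breaks and C9-N7 breaks. C3-N7 forms and C9-O1 forms. The reacting atoms C3, O1, C9 and N7 make a ring of four atoms at the transition state.

What would somebody say who sees only these structures? The forecaster reasoned that each migrating group has to give up its old bond before the new bond pays anything back. It reasoned that methyl groups offer nothing to spread charge at the two carbons, and that the gas phase would give no help with polar character either. The barrier was therefore expected to lie above the usual range of organic reactions. On the sequence, the forecaster argued that the amino nitrogen bridges more readily than an oxygen that carries a nitrogen. The nitrogen should therefore shift ahead of the oxygen, and C9-N7 should change before C9-O1. The forecaster pictured a single transition state with a path that would run in two stages, nitrogen and then oxygen. The forecaster thought that reactant and product are the same kind of molecule, so that the transition state should be central.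

Now follow the path itself. Two conventions come in here: the level is B3LYP-D3(BJ)/def2-SVP in the gas phase and the energies are given in electronic energy, unless something else is named; a barrier is counted from the minimum at the reactant end of the path, and the bond orders are of Wiberg's kind, in the IAO basis.

Look at the two bonds on C3 on the way to the top, and keep an eye on what C9 is doing: at 26% of the stretch of the path in which the bonds change the electronic energy at B3LYP-D3(BJ)/def2-SVP in the gas phase is 63.7 kcal/mol above the minimum at the reactant end of the path, with C3-N7 at 1.92 Å (bond order 0.29), C9-O1 at 2.46 Å (0.02), C3-O1 at 2.07 Å (0.50), C9-N7 at 1.51 Å (0.91).

Where is the top of the path? The transition state comes at 50% of the stretch of the path in which the bonds change. On its position, the blind forecast that the transition state would be central holds: judged by how far the bond changes have come, the transition state is central. For the height, the calculation finds a barrier in electronic energy above the minimum at the reactant end of the path at B3LYP-D3(BJ)/def2-SVP in the gas phase that comes to 81.8 kcal/mol. The second level, on the same geometry, yields a barrier in electronic energy above the minimum at the reactant end of the path at ωB97M-V/def2-TZVP//B3LYP-D3(BJ)/def2-SVP in the gas phase that comes to 80.0 kcal/mol. Set against that height, the blind forecast of 58.0 kcal/mol for the barrier in electronic energy above the minimum at the reactant end of the path at B3LYP-D3(BJ)/def2-SVP in the gas phase was 23.8 kcal/mol too low.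

Beyond the top, turn to the two bonds on C9 and see where those on C3 now stand: at 74% of the stretch of the path in which the bonds change the electronic energy at B3LYP-D3(BJ)/def2-SVP in the gas phase is 63.7 kcal/mol above the minimum at the reactant end of the path, with C3-N7 at 1.51 Å (bond order 0.91), C9-O1 at 2.07 Å (0.50), C3-O1 at 2.46 Å (0.02), C9-N7 at 1.92 Å (0.29).

Do the four bonds change in some sequence? For the two bonds of the oxygen, along the path C3-O1 changes before C9-O1. For the two bonds that form, along the path C3-N7 changes before C9-O1. Across the two breaking bonds, along the path C3-O1 changes before C9-N7. Concerning the pair on C9, the blind forecast that C9-N7 would change before C9-O1 along the path has the numbers leaning in its favour: the bond orders put C9-N7 ahead, though the lead is not wide enough on every measure for a firm call. The forecast that the path would run in two stages does not hold: along the path the bonds change in one stage.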